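Student: When somebody quotes the barrier for diazomethane adding to this alkene, which number do they mean?

Start with the molecules as drawn. The dipole `[CH2:9]=[N+:1]=[N-:8]` has a methylene end, C9, a central nitrogen N1 that carries the formal positive charge, and a terminal nitrogen N8 that carries the negative one. The alkene `CC[C:6](C)=[CH2:3]` has a bare methylene end, C3, while C6 bears a methyl and an ethyl group. In the product `CC[C@:6]1(C)[N:8]=[N:1][CH2:9][CH2:3]1` two new bonds appear: C9-C3 forms and N8-C6 forms. The reacting atoms form a ring of five atoms at the transition state, and C6 ends up with four non-hydrogen neighbours, next to the nitrogen-nitrogen double bond.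

What would one expect from the structures alone? The forecaster reasoned that diazomethane is a reactive dipole, so that its climb with a plain alkene should stay moderate. It thought the two alkyl groups would help a little electronically, and it expected their presence at C6 to cost something where the nitrogen approaches. For the reaction energy, the forecaster argued that trading pi bonding for two sigma bonds in an unstressed ring should release much energy.

Now the convention: energies are given in electronic energy at ωB97M-V/def2-TZVP//B3LYP-D3(BJ)/def2-SVP in the gas phase, unless something else is named, and a barrier is counted from the separated molecules. For the saddle point the calculation finds a barrier of 18.2 kcal/mol in electronic energy above the separated molecules at ωB97M-V/def2-TZVP//B3LYP-D3(BJ)/def2-SVP in the gas phase. On that height, the blind forecast of 16.0 kcal/mol for the barrier in electronic energy above the separated molecules at ωB97M-V/def2-TZVP//B3LYP-D3(BJ)/def2-SVP in the gas phase was 2.2 kcal/mol too low. The product side lies at a reaction energy of -40.4 kcal/mol in electronic energy between the separate, relaxed molecules of the two sides at ωB97M-V/def2-TZVP//B3LYP-D3(BJ)/def2-SVP in the gas phase. The blind forecast of -40.0 kcal/mol for the reaction energy in electronic energy between the separate, relaxed molecules of the two sides at ωB97M-V/def2-TZVP//B3LYP-D3(BJ)/def2-SVP in the gas phase was 0.4 kcal/mol too high, which counts as a hit.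

That is one answer to your question, and there are others for the same saddle point. Begin with the starting point of the count. The two partners can form a complex on their way in, and from there the same structure shows a barrier of 20.9 kcal/mol in electronic energy above the complex of the two partners at ωB97M-V/def2-TZVP//B3LYP-D3(BJ)/def2-SVP in the gas phase. At the level of the geometry itself, counted from the complex of the two partners the barrier in electronic energy at B3LYP-D3(BJ)/def2-SVP in the gas phase is 4.2 kcal/mol higher than counted from the separated molecules. One caution: in a basis of this size each partner borrows the other's basis functions once the two are close, which lowers the complex and the transition state by a few kcal/mol against the separated molecules (basis-set superposition).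

The other thing to vary is the level of theory. Here, keeping the structures of the saddle point and of the minima on both sides as B3LYP-D3(BJ)/def2-SVP gave them, the barrier in electronic energy above the separated molecules in the gas phase is 14.2 kcal/mol at B3LYP-D3(BJ)/def2-SVP, 18.6 kcal/mol at B3LYP/6-31G(d), 12.4 kcal/mol at B3LYP-D3(BJ)/6-31G(d), 17.1 kcal/mol at M06-2X/6-311+G(d,p) and 18.2 kcal/mol at ωB97M-V/def2-TZVP. Each can be read as a shift against the geometry's own level. In one case, set against B3LYP-D3(BJ)/def2-SVP, B3LYP/6-31G(d)//B3LYP-D3(BJ)/def2-SVP raises the barrier, counted from the separated molecules, by 4.4 kcal/mol, both in electronic energy in the gas phase. With the dispersion term kept, set against B3LYP-D3(BJ)/def2-SVP, B3LYP-D3(BJ)/6-31G(d)//B3LYP-D3(BJ)/def2-SVP lowers the barrier, counted from the separated molecules, by 1.8 kcal/mol, both in electronic energy in the gas phase. Finally, set against B3LYP-D3(BJ)/def2-SVP, M06-2X/6-311+G(d,p)//B3LYP-D3(BJ)/def2-SVP raises the barrier, counted from the separated molecules, by 2.9 kcal/mol, both in electronic energy in the gas phase.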